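`O=[C:8]1[O:1][CH2:3][CH:2]=[CH:9][C@H:5]1C(F)(F)F`

Both reactions share one skeleton and one reorganisation of bonds. The six-membered ring holds the ester group, with C8 as its carbonyl carbon and O1 as its ring oxygen, then the methylene carbon C3, the alkene carbons C2 and C9, and C5, which closes the ring to C8. In each reaction C5-C8 breaks and C3-O1 breaks, and the ring comes apart into two molecules, carbon dioxide and a diene. In the same step O1-C8 rises to a double bond, C5-C9 and C2-C3 each rise to a double bond, and C9-C2 drops to a single bond. For the trifluoromethyl member the reaction is `O=[C:8]1[O:1][CH2:3][CH:2]=[CH:9][C@H:5]1C(F)(F)F>>O=[C:8]=[O:1].FC(F)(F)/[CH:5]=[CH:9]/[CH:2]=[CH2:3]`.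

One thing differs: the group on C5. It is trifluoromethyl in `O=[C:8]1[O:1][CH2:3][CH:2]=[CH:9][C@H:5]1C(F)(F)F` and cyclopropyl in `O=[C:8]1[O:1][CH2:3][CH:2]=[CH:9][C@H:5]1C1CC1`. The group sits directly on a reacting atom: C5-C8 breaks at that carbon, and C5-C9 rises to a double bond there. Does exchanging one group for the other alter the height of the barrier? How far has each breaking bond come at the transition state, and does their relation differ between the members? Where does each reaction end, measured against its starting ring?

For all energies that follow, the level is ωB97M-V/def2-TZVP//B3LYP-D3(BJ)/def2-SVP in the gas phase and the energies are given in electronic energy, unless something else is named; a barrier is counted from the reactant at its lowest located minimum. On the height of the barrier, from the cyclopropyl member to the trifluoromethyl member the barrier in electronic energy above the reactant at its lowest located minimum at ωB97M-V/def2-TZVP//B3LYP-D3(BJ)/def2-SVP in the gas phase goes up by 1.7 kcal/mol, from 44.3 kcal/mol to 46.0 kcal/mol.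

The transition states of the two members come next. For the changes in bonding there, bond orders are Wiberg bond orders in the IAO basis, at B3LYP-D3(BJ)/def2-SVP. The group stands on C5. The bond to ask about next is C5-C8, and then C3-O1, the other breaking bond. How do these two stand in the trifluoromethyl member? At the transition state of the trifluoromethyl member, C3-O1 is further along than C5-C8. And in the cyclopropyl member? At the transition state of the cyclopropyl member, C5-C8 is less advanced than C3-O1. Across the pair, the two members are about the same in the C5-C8 distance, the C3-O1 distance, the mean share of their change in bond order that the two breaking bonds have made and the synchronicity, all at the transition state. Where along the path does the saddle point lie? The transition state is central in both members.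

Where does each reaction end, once carbon dioxide and the diene have separated? The reaction energy in electronic energy between the separate, relaxed molecules of the two sides at ωB97M-V/def2-TZVP//B3LYP-D3(BJ)/def2-SVP in the gas phase for the cyclopropyl member, -1.9 kcal/mol, and that for the trifluoromethyl member, -1.6 kcal/mol, are about the same. Last comes a second pair of barriers: the barrier in electronic energy above the reactant at its lowest located minimum at B3LYP-D3(BJ)/def2-SVP in the gas phase for the cyclopropyl member, 38.8 kcal/mol, is lower than that for the trifluoromethyl member, 40.8 kcal/mol.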